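Read the drawing: `COC(=O)C[C:9]#[N+:6][C-:7](C)[CH:4]=[CH2:3]>>COC(=O)C[C:9]1=[N:6][C:7](C)=[CH:4][CH2:3]1`. C9 carries a methylene group that leads on to a methyl ester. N6 stands between C9 and C7, with a triple bond to C9 and a positive formal charge. C7 bears the negative formal charge, a methyl group and a vinyl group, and the terminal methylene carbon of that vinyl group is C3. C3 bears only hydrogens besides C4. The step drawn here, read from left to right, is a 1,5-electrocyclisation of a C-vinyl nitrile ylide.

One bond forms, C9-C3. C7-C4 rises to a double bond, C4-C3 drops to a single bond and C9-N6 drops from a triple to a double bond. Nothing is drawn as breaking. The product `COC(=O)CC1=NC(C)=CC1` holds a five-membered ring with one nitrogen in it.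

What has to be known? How far apart are the two ends of the new bond at the saddle point, and what has happened to the chain between them? The optimised structure has C9-C3 at 2.46 Å at the transition state, against C9-C3 at 1.51 Å at the product end of the path. A distance alone leaves a question open: how much bond exists there? The charges are IAO charges and the bond orders are of Wiberg's kind, in the IAO basis, at B3LYP-D3(BJ)/def2-SVP. C9-C3 has made 23% of its change in bond order at the transition state, with a bond order of 0.30 for C9-C3. And the chain that runs from C3 through C4 and C7 to N6? Along that chain stand a bond order of 1.61 for C4-C3, a bond order of 1.29 for C7-C4 and a bond order of 1.40 for C7-N6.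

Do the charges at the two ends of the new bond shift on the way to the saddle point? The calculation finds C9 with a charge of -0.06 e at the reactant end of the path and C3 with a charge of -0.29 e. Beside these stand C9 with a charge of 0.02 e at the transition state and C3 with a charge of -0.31 e.

Where between reactant and product does this structure lie, and does anything interrupt the path? The transition state is early, and the path runs in one stage.

What does it cost to get there? The level is ωB97M-V/def2-TZVP//B3LYP-D3(BJ)/def2-SVP in the gas phase, the energies are given in free energy (harmonic, 1 M) and a barrier is counted from the minimum at the reactant end of the path, unless something else is named. Computed for this step is a barrier of 9.8 kcal/mol in free energy (harmonic, 1 M) above the minimum at the reactant end of the path at ωB97M-V/def2-TZVP//B3LYP-D3(BJ)/def2-SVP in the gas phase. And where does the step end? The calculation closes the path with a -49.2 kcal/mol reaction energy in free energy (harmonic, 1 M) between the minima at the two ends of the path at ωB97M-V/def2-TZVP//B3LYP-D3(BJ)/def2-SVP in the gas phase.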